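`C1C[C:2]([CH3:8])=[C:5]([C:1](C2OCCO2)=[O:6])C1`

I start with the drawing. C8 is a methyl carbon, and it sits on C2. C2 is a ring carbon, joined by a double bond to C5, its neighbour in the same carbocycle. C5 carries the carbonyl carbon C1, and O6 is the carbonyl oxygen on C1. C1 also bears a second ring, one that holds two oxygen atoms. That second ring looks the same on both sides of the step.

I write the step out: `C1C[C:2]([CH3:8])=[C:5]([C:1](C2OCCO2)=[O:6])C1>>C1C[C:2](=[CH2:8])/[C:5](=[C:1](/C2OCCO2)[OH:6])C1`.

I read off what changes. H8 leaves C8 and ends on O6. The atoms C8, C2, C5, C1 and O6 form a chain, so H8 passes from one end of that chain to the other. The H8-C8 bond breaks. The H8-O6 bond forms. C8-C2 rises to a double bond, and so does C5-C1. C2-C5 drops to a single bond, and so does C1-O6.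

As drawn, from left to right, this step is a [1,5] sigmatropic shift of hydrogen from a methyl group, cis to the carbonyl group, to the oxygen of an enone or enal, giving a dienol.

Now I put my questions. How high is the barrier of this step? From which point do I count it? How far does the number move with the method? How far does it move with the medium?

I fix the convention now: the setting, unless another is named: electronic energy, ωB97M-V/def2-TZVP//B3LYP-D3(BJ)/def2-SVP, the gas phase, with a barrier measured from the reactant at its lowest located minimum.

In the calculation, this saddle point lies at a barrier of 32.4 kcal/mol above the reactant at its lowest located minimum, in electronic energy at ωB97M-V/def2-TZVP//B3LYP-D3(BJ)/def2-SVP in the gas phase.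

Next, the starting point. One molecule reacts here. The path has a minimum of its own at the reactant end, and I can count from that as well. Counted that way, the calculation has a barrier of 31.9 kcal/mol above the minimum at the reactant end of the path, in electronic energy at ωB97M-V/def2-TZVP//B3LYP-D3(BJ)/def2-SVP in the gas phase.

Now the method. I keep the structures and change only the energy calculation. With the saddle point and the minima on both sides kept as optimised at B3LYP-D3(BJ)/def2-SVP, the barrier in electronic energy above the reactant at its lowest located minimum in the gas phase comes to 29.5 kcal/mol at B3LYP-D3(BJ)/def2-SVP, 33.4 kcal/mol at B3LYP-D3(BJ)/6-31G(d), 31.7 kcal/mol at ωB97X-D/def2-SVP and 32.4 kcal/mol at ωB97M-V/def2-TZVP.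

I take each change in turn. I hold the functional and swap the basis set. In electronic energy in the gas phase, the change from B3LYP-D3(BJ)/def2-SVP to B3LYP-D3(BJ)/6-31G(d)//B3LYP-D3(BJ)/def2-SVP raises the barrier, counted from the reactant at its lowest located minimum, by 3.9 kcal/mol.

Then I hold the basis set and swap the functional. In electronic energy in the gas phase, the change from B3LYP-D3(BJ)/def2-SVP to ωB97X-D/def2-SVP//B3LYP-D3(BJ)/def2-SVP raises the barrier, counted from the reactant at its lowest located minimum, by 2.2 kcal/mol.

Last, the medium around the molecule. I have two solvents here, each with two continuum models. I begin with one solvent. At B3LYP-D3(BJ)/def2-SVP, in electronic energy, a conductor-like polarizable continuum model of acetonitrile in place of the gas phase raises the barrier, counted from the reactant at its lowest located minimum, by 1.2 kcal/mol.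

I stay with that solvent and take the other model. At B3LYP-D3(BJ)/def2-SVP, in electronic energy, the SMD (solvation model based on density) continuum model of acetonitrile in place of the gas phase moves the barrier, counted from the reactant at its lowest located minimum, by 0.9 kcal/mol: the two values count as about the same.

I turn to the second solvent. At B3LYP-D3(BJ)/def2-SVP, in electronic energy, a conductor-like polarizable continuum model of toluene in place of the gas phase moves the barrier, counted from the reactant at its lowest located minimum, by 0.6 kcal/mol: the two values count as about the same.

I take its other model too. At B3LYP-D3(BJ)/def2-SVP, in electronic energy, the SMD (solvation model based on density) continuum model of toluene in place of the gas phase moves the barrier, counted from the reactant at its lowest located minimum, by 0.5 kcal/mol: the two values count as about the same.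

Where does the step lead?

The path closes with a reaction energy that comes to 13.0 kcal/mol between the minima at the two ends of the path, in electronic energy at B3LYP-D3(BJ)/def2-SVP in the gas phase.

The step ends with a reaction energy that comes to 12.3 kcal/mol between the minima at the two ends of the path, in electronic energy at ωB97M-V/def2-TZVP//B3LYP-D3(BJ)/def2-SVP in the gas phase.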